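In `CC(=O)O[C:9]1=[CH:8][C@H:6](C)[S:7](=O)(=O)[CH2:1]1>>CC(=O)O[C:9](/[CH:8]=[CH:6]\C)=[CH2:1].O=[S:7]=O`, a methyl group sits on C6, an acetoxy group on C9, and two oxygens on S7. As drawn, from left to right, this step is a cheletropic loss of sulfur dioxide from a 3-sulfolene to a diene.

What does the reactant look like? Its ring has five members: S7, C6, C8, C9 and C1, with a double bond between C8 and C9. C6 is a stereocentre and carries one hydrogen beside its methyl group. C8 carries one hydrogen, and C1 is a methylene carbon.

Which bonds to sulfur are lost? C6-S7 breaks and C1-S7 breaks. S7 leaves with both of its oxygens as sulfur dioxide.

What becomes of the four carbons left behind? C6-C8 rises to a double bond, C9-C1 rises to a double bond, and C8-C9 drops to a single bond.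

Where do the groups stand in the diene? The open chain runs C1, C9, C8, C6. C1 is its methylene end, the acetoxy group sits on the inner carbon C9, and the methyl group sits on the far end, C6. Across C6-C8, the methyl group and C9 are drawn cis.

The barriers told here are electronic energies, all at B3LYP-D3(BJ)/def2-SVP; barriers are heights above the reactant at its lowest located minimum; a solvent model enters by single points alone, on the geometries optimised in the gas phase.

For this step a barrier of 22.9 kcal/mol in the gas phase stands beside one of 23.2 kcal/mol in a conductor-like polarizable continuum model of toluene; that makes a shift of +0.3 kcal/mol.

Among the steps counted for the class, 494 in all, the same change of medium shifts the barrier by +0.7 kcal/mol in the median, and by +0.1 kcal/mol to +1.2 kcal/mol in eight of ten; this step belongs to those counted and lies within that span.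

Turning to a further step of this class, add 0.7 kcal/mol to the value in the gas phase, and the result estimates that step's barrier in the conductor-like model of toluene, plus or minus 0.6 kcal/mol (so far does the span reach from its median); no error of a continuum model is in that margin, only the spread of the shift; more than half of the median shift is margin here (0.6 kcal/mol of 0.7 kcal/mol): the direction carries to a further step, the size much less so.

Carried out on this step, the rule gives 22.9 kcal/mol plus 0.7 kcal/mol, that is 23.6 kcal/mol, while the conductor-like model of toluene gives 23.2 kcal/mol; the gap, 0.4 kcal/mol, lies inside the margin; had nothing been added, only 0.3 kcal/mol would lie between the two: this step is served better without the rule. With the geometries unchanged, a better level, ωB97M-V/def2-TZVP, gives this step a gas-phase barrier of 37.4 kcal/mol.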